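The groups around the reacting atoms can be read from the reaction as drawn, `C/[CH:3]=[N+:1](/C)[O-:7].C[C:8](C)=[CH:9]C(F)(F)F>>C[C@@H:3]1[N:1](C)[O:7][C@H:9](C(F)(F)F)[C:8]1(C)C`. C3 carries a methyl group and a hydrogen, N1 carries a methyl group and the positive charge, and O7 carries the negative charge. On the alkene, C8 carries two methyl groups, while C9 carries a hydrogen and the trifluoromethyl group.

As drawn, from left to right, this step is a 1,3-dipolar cycloaddition of a nitrone to an alkene.

C3-C8 and O7-C9 are the new bonds, and the product contains a ring of five atoms. C3-N1 drops to a single bond, and so does C8-C9. The transition state of this path is exo, and its reacting atoms form a ring of five.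

The forecaster reasoned that a bond from C3 to the doubly methylated C8 should cost energy. The forecaster reasoned that the trifluoromethyl group should help O7 bond to C9, which is probably mistaken, as that group tends to make the far carbon, C8, the electrophilic end of the alkene. The forecaster judged the electronic match of the two alkene ends to be mixed. A trisubstituted alkene was thought to be a sluggish partner. The forecaster expected a barrier above that of a simple terminal alkene.

For the energy of the whole step, the forecaster reasoned that one carbon-carbon pi bond and the pi system of the nitrone would be traded for two new single bonds. The methyl groups around C8 should erode part of that gain. The forecaster expected a clearly downhill reaction, though less so than for an alkene with fewer groups.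

To put numbers on the step, what follows is electronic energy at ωB97M-V/def2-TZVP on geometries from B3LYP-D3(BJ)/def2-SVP in the gas phase, with each barrier counted from the separated molecules, wherever nothing else is named. The calculation finds a barrier of 20.0 kcal/mol at ωB97M-V/def2-TZVP//B3LYP-D3(BJ)/def2-SVP in the gas phase, in electronic energy, above the separated molecules. The blind forecast of 19.0 kcal/mol for the barrier in electronic energy above the separated molecules at ωB97M-V/def2-TZVP//B3LYP-D3(BJ)/def2-SVP in the gas phase lies 1.0 kcal/mol under the calculated value and counts as a hit.

The kinds of energy can now be taken in turn. With the vibrational ground state included, the computed value is a barrier of 22.1 kcal/mol at ωB97M-V/def2-TZVP//B3LYP-D3(BJ)/def2-SVP in the gas phase, in electronic energy with zero-point energy, above the separated molecules. The enthalpy count gives a barrier of 21.0 kcal/mol at ωB97M-V/def2-TZVP//B3LYP-D3(BJ)/def2-SVP in the gas phase, in enthalpy, above the separated molecules. The free-energy count gives a barrier of 37.0 kcal/mol at ωB97M-V/def2-TZVP//B3LYP-D3(BJ)/def2-SVP in the gas phase, in free energy (harmonic, 1 atm), above the separated molecules.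

The treatment of low modes after Grimme gives each vibration an entropy between that of a harmonic oscillator and that of a free rotor, closer to the rotor the softer the vibration, while zero-point energy and enthalpy stay harmonic. With that treatment the saddle point lies at a barrier of 36.9 kcal/mol at ωB97M-V/def2-TZVP//B3LYP-D3(BJ)/def2-SVP in the gas phase, in free energy (low modes after Grimme, 1 atm), above the separated molecules. The standard state comes next, and the harmonic count then stands at a barrier of 35.1 kcal/mol at ωB97M-V/def2-TZVP//B3LYP-D3(BJ)/def2-SVP in the gas phase, in free energy (harmonic, 1 M), above the separated molecules. Its counterpart with the Grimme treatment is a barrier of 35.0 kcal/mol at ωB97M-V/def2-TZVP//B3LYP-D3(BJ)/def2-SVP in the gas phase, in free energy (low modes after Grimme, 1 M), above the separated molecules.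

The count can also start from the minimum that the two molecules form on approach. From this complex the computed value is a barrier of 25.5 kcal/mol at ωB97M-V/def2-TZVP//B3LYP-D3(BJ)/def2-SVP in the gas phase, in electronic energy, above the complex of the two partners. The free-energy count from the same complex gives a barrier of 30.9 kcal/mol at ωB97M-V/def2-TZVP//B3LYP-D3(BJ)/def2-SVP in the gas phase, in free energy (harmonic, 1 atm), above the complex of the two partners.

The step leads to the ring. The path has a -19.6 kcal/mol reaction energy at ωB97M-V/def2-TZVP//B3LYP-D3(BJ)/def2-SVP in the gas phase, in electronic energy, between the minima at the two ends of the path. The geometry method gives a -13.1 kcal/mol reaction energy at B3LYP-D3(BJ)/def2-SVP in the gas phase, in electronic energy, between the minima at the two ends of the path. The whole reaction shows a -29.7 kcal/mol reaction energy at ωB97M-V/def2-TZVP//B3LYP-D3(BJ)/def2-SVP in the gas phase, in electronic energy, between the separate, relaxed molecules of the two sides. As for the overall energy change, the blind forecast of -21.0 kcal/mol for the reaction energy in electronic energy between the separate, relaxed molecules of the two sides at ωB97M-V/def2-TZVP//B3LYP-D3(BJ)/def2-SVP in the gas phase lies 8.7 kcal/mol over the calculated value.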